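`CC(=O)[C:8]1=[CH:2][CH:6]=[CH:4][S:3][C:9]1(C)C>>CC(=O)[C:8](/[CH:2]=[CH:6]\[CH:4]=[S:3])=[C:9](C)C`

`C[C:9]1(C)[CH:8]=[CH:2][CH:6]=[CH:4][S:3]1>>C[C:9](C)=[CH:8]/[CH:2]=[CH:6]\[CH:4]=[S:3]`

Taken from left to right as drawn, the one reaction is a six-electron ring opening of a 2H-thiopyran, in which the bond from sulfur to the saturated ring carbon breaks, to an open-chain thiocarbonyl compound with a cis middle double bond and so is the other.

One group separates the two reactants: C8 carries an acetyl group in the acetyl member and a hydrogen atom in the hydrogen member. On the left-hand side of each member stands the ring, in which S3 is bonded to C4 and to the saturated carbon C9, and C9 carries two methyl groups. On the right-hand side stands an open chain running from S3 through C4, C6, C2 and C8 to C9. In both members, S3-C9 breaks, and the ring is gone. S3-C4 rises to a double bond, C2-C6 rises to a double bond and C9-C8 rises to a double bond. C8-C2 drops to a single bond and C6-C4 drops to a single bond. The changed group stands on C8 on each side, and C8 is itself an atom whose bonds change. On the left-hand side C8 is the ring carbon next to C9, the carbon of the broken bond, with C9 lying between it and S3. On the right-hand side C2, C6 and C4 lie between C8 and S3.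

Only the level changes; the reaction energies stay electronic and in the gas phase; the four numbers rest on the structures optimised at B3LYP-D3(BJ)/def2-SVP; one definition serves both members: right-hand side less left-hand side, taken between the reactant and the product, each at its lowest located minimum; lower means further towards the negative; at 1.0 kcal/mol or less apart, two reaction energies are too close to call. The reaction energies at B3LYP-D3(BJ)/def2-SVP are 18.7 kcal/mol (the acetyl member) and 10.9 kcal/mol (the hydrogen member), so that the hydrogen member lies 7.8 kcal/mol lower. At B3LYP-D3(BJ)/def2-TZVP, 18.0 kcal/mol is computed as the reaction energy of the acetyl member, 10.0 kcal/mol as that of the hydrogen member; the hydrogen member's reaction energy is the lower of the two, by 8.0 kcal/mol. On paper, the hydrogen member's reaction forwards and the acetyl member's backwards add up to an exchange, whose energy is the hydrogen member's reaction energy less the acetyl member's. As the level changes, the acetyl member's reaction energy shifts by -0.7 kcal/mol, the hydrogen member's by -0.9 kcal/mol; that takes the difference from -7.8 kcal/mol to -8.0 kcal/mol: a change of 0.2 kcal/mol. Within the class (263 counted pairs from 242 reactions), one reaction energy shifts by 0.6 kcal/mol and a pair's difference by 0.4 kcal/mol (median sizes); in eight pairs out of ten the difference changes by 0.7 kcal/mol at most; a lower member can be named at B3LYP-D3(BJ)/def2-SVP in 222 pairs: at B3LYP-D3(BJ)/def2-TZVP the same member is lower in 216, the other in none, and the call is too close in 6; this pair is part of that count. In the case of one more pair from this class, estimate the difference at B3LYP-D3(BJ)/def2-TZVP by the one at B3LYP-D3(BJ)/def2-SVP; eight times out of ten the two lie within 0.7 kcal/mol; of the 222 ranked pairs the ranking survives in 216; one reaction energy alone shifts by 0.6 kcal/mol in the median, more than the 0.4 kcal/mol of a difference but short of double; the 0.7 kcal/mol reflects how the differences scatter, not how accurate either level is. Held against that rule, this pair's difference changes by 0.2 kcal/mol, within the rule's 0.7 kcal/mol; at B3LYP-D3(BJ)/def2-SVP as at B3LYP-D3(BJ)/def2-TZVP, the lower reaction energy belongs to the hydrogen member.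

How often such an estimate holds was counted on some computed cases of the class; for further cases it may hold less often.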